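On seeing `[H]/N=[C:1](/[O:6][CH2:2][NH2:8])[C:3](=C)C`, the forecaster thought of one molecule splitting into three pieces in a single event. The drawn structures allow that much to be read directly. C1 carries the imine nitrogen, the oxygen O6 and the isopropenyl carbon C3. O6 is joined to the methylene carbon C2, and C2 carries H2 and the amino nitrogen N8. The atoms C1, O6, C2, H2 and C3 make up a ring of five at the transition state. In the same step C1-C3 breaks, C2-O6 breaks, C2-H2 breaks and C3-H2 forms. The fragments are `[CH-]=[NH2+]`, `C=CC` and `N=C=O`.

The forecaster reasoned that the fragment built on C2 and N8 is carbene-like and has only one amino group to stabilise it. It reasoned that the products should therefore lie above the reactant in energy, and that the transition state would come late with product character. The forecaster argued that three breaking bonds against one forming bond would leave the saddle point with poor compensation. It thought that the amino group and the leaving quality of the third fragment would help somewhat, but that they would not rescue the step. A high barrier was expected on those grounds. For the geometry, the forecaster inferred that a late saddle point would show C2-H2 stretched beyond a normal carbon-hydrogen distance. It reasoned that C2-O6 would have to vanish almost entirely before the carbene-like fragment could exist, and that this bond should be stretched accordingly.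

The geometry of the calculated path comes next. The starting minimum has a C2-H2 distance of 1.10 Å at the reactant end of the path and a C2-O6 distance of 1.45 Å. The located saddle point has lengths of 1.41 Å for C3-H2 and 1.35 Å for C2-H2 and 2.18 Å for C1-C3 and 2.30 Å for C2-O6 at the transition state. It carries a single imaginary frequency of 1241i cm-1. Within that mode, C3-H2 makes up 52% of the stretching of the four forming and breaking bonds in the imaginary mode, and C2-H2 makes up 47% of the stretching of the four forming and breaking bonds in the imaginary mode. For the heavy-atom bonds, C1-C3 makes up 1% of the stretching of the four forming and breaking bonds in the imaginary mode, and C2-O6 makes up 0% of the stretching of the four forming and breaking bonds in the imaginary mode.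

How far has each bond changed at this point? For what follows, charges are IAO charges and bond orders are Wiberg bond orders in the IAO basis, at B3LYP-D3(BJ)/def2-SVP. The calculation gives a C2-H2 bond order of 0.50 at the transition state and a C3-H2 bond order of 0.41. In terms of progress, C2-H2 and C3-H2 are about equally far along at the transition state. For the two bonds between heavy atoms the calculation gives a C1-C3 bond order of 0.29 at the transition state and a C2-O6 bond order of 0.13. Expressed as progress, C1-C3 has covered 72% of the way to its product bond order, and C2-O6 has covered 86% of the way to its product bond order. On the sequence, along the path C2-O6 changes before C2-H2, and along the path C1-C3 lags behind C2-O6. The overall description is that along the path the bonds change in one stage. The two bonds that end as multiple bonds in the fragments show a C2-N8 bond order of 1.69 at the transition state and a C1-O6 bond order of 1.66. Over the four bonds, on average the four forming and breaking bonds stand at 62% of their change in bond order.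

The charges describe the hydrogen in transit and the carbon that receives it. The calculation gives a charge of 0.18 e on H2 and a charge of -0.20 e on C3.

The energies remain. As a convention, energies are given in electronic energy at ωB97M-V/def2-TZVP//B3LYP-D3(BJ)/def2-SVP in the gas phase, unless something else is named, and a barrier is counted from the minimum at the reactant end of the path. The calculation gives a reaction energy of 43.9 kcal/mol in electronic energy between the minima at the two ends of the path at ωB97M-V/def2-TZVP//B3LYP-D3(BJ)/def2-SVP in the gas phase. For the climb to the saddle point it gives a barrier of 92.8 kcal/mol in electronic energy above the minimum at the reactant end of the path at ωB97M-V/def2-TZVP//B3LYP-D3(BJ)/def2-SVP in the gas phase.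

The items of the forecast can now be taken one by one. On the position of the saddle point along the path: the blind forecast that the transition state would be late holds: this is a late transition state. On the bond from C2 to the migrating hydrogen: the blind forecast of 1.45 Å for C2-H2 at the transition state came out 0.10 Å too long, which counts as a hit. On the carbon-oxygen bond: the forecast of 2.05 Å for C2-O6 came out 0.25 Å too short. On the energy of the saddle point: the blind forecast of 62.0 kcal/mol for the barrier in electronic energy above the minimum at the reactant end of the path at ωB97M-V/def2-TZVP//B3LYP-D3(BJ)/def2-SVP in the gas phase came out 30.8 kcal/mol too low.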